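In `CC(=O)[N-:2]/[N+:5](C)=[N:9]/C.C[Se][CH:7]=[CH2:1]>>C[Se][C@@H:7]1[N:2](C(C)=O)[N:5](C)[N:9](C)[CH2:1]1`, the bonds that have to be made are N9-C1 and N2-C7. The step drawn here, read from left to right, is a 1,3-dipolar cycloaddition of an azimine to an alkene. The azimine `CC(=O)[N-:2]/[N+:5](C)=[N:9]/C` is a chain of three nitrogen atoms. N2, at one end, carries the negative formal charge and an acetyl group. N5, in the middle, carries the positive formal charge and a methyl group. N9, at the other end, carries a methyl group and is joined to N5 by a double bond. The alkene `C[Se][CH:7]=[CH2:1]` is methyl vinyl selenide: C7 carries a methylseleno group and one hydrogen, and C1 is the methylene end of the double bond. N9 attaches to the methylene carbon C1, and N2 attaches to the selenium-bearing carbon C7. N9-N5 drops to a single bond, and C1-C7 drops to a single bond. The transition state has the exo shape, with methylseleno as the reference group. The product `C[Se][C@@H:7]1[N:2](C(C)=O)[N:5](C)[N:9](C)[CH2:1]1` is a saturated ring of five atoms, three nitrogen and two carbon, and it carries no formal charges. C7 is now a stereocentre, bearing N2, C1, selenium and hydrogen. The two barriers are taken from the separated molecules; one level serves throughout, B3LYP-D3(BJ)/def2-SVP, for geometries and harmonic frequencies too; free energies are for ideal gases at 1 atm each, 298.15 K; in this class two molecules meet at the saddle point. Three terms lead from the electronic barrier to the free energy of activation: zero-point energy, thermal enthalpy, and minus the temperature times the entropy, each as a change. The electronic barrier of this step, 5.7 kcal/mol, becomes 21.0 kcal/mol in free energy: the correction amounts to +15.3 kcal/mol. At the saddle point the two partners travel and tumble as one body; the free motion that is lost shows in the entropy term, +14.5 kcal/mol by itself. Among 198 steps of this class the correction runs from +14.1 kcal/mol to +16.4 kcal/mol in four cases of five, with +15.4 kcal/mol as its median; the step told here lies inside that range. An estimate for a further step of the class: its electronic barrier and 15.4 kcal/mol on top, give or take 1.3 kcal/mol; at least four counted steps in five bear that out. Checked on this step itself: 21.1 kcal/mol from the rule, 21.0 kcal/mol from the calculation, a distance of 0.1 kcal/mol, inside the margin. This step's electronic barrier is better taken from ωB97M-V/def2-TZVP, which on the same geometries gives 13.6 kcal/mol.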